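Start with the drawings: in `C[C@@:8]1([CH:5]=O)[CH:4]=[CH:7][CH:3]=[C:6]1C1CCCC1` and `C[C@@:8]1([CH:5]=O)[CH:4]=[CH:7][CH:3]=[C:6]1c1ccncc1` the ring carbon C8 carries a methyl group and a formyl group, and its ring neighbour C6 carries the group that varies. That group is cyclopentyl in one member and 4-pyridyl in the other, and nothing else differs. The formyl carbon C5 moves across the ring edge: C5-C6 forms and C5-C8 breaks. C8-C4 and C3-C7 rise to double bonds, while C6-C3 and C7-C4 drop to single bonds. So the varied group stands directly on C6, an atom that gains a bond.

The forecaster reasoned that the ring would carry partial character spread over C6 at the transition state. The forecaster thought that a 4-pyridyl group could take that character into its pi system. A flat group should also give C5 an open path to C6. A saturated cyclopentyl group would offer no pi system to share that character, and it should stand in the way of C5 as C6 pyramidalizes. The forecaster expected the 4-pyridyl member to have the lower barrier, and it guessed a size for the gap.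

Barriers are counted from the reactant at its lowest located minimum; unless something else is named they are given in electronic energy, in the gas phase, at ωB97M-V/def2-TZVP//B3LYP-D3(BJ)/def2-SVP. The blind forecast that the 4-pyridyl member would have the lower barrier does not hold: the barrier in electronic energy above the reactant at its lowest located minimum at ωB97M-V/def2-TZVP//B3LYP-D3(BJ)/def2-SVP in the gas phase for the 4-pyridyl member, 16.8 kcal/mol, is higher than that for the cyclopentyl member, 14.3 kcal/mol. On the gap itself, the blind forecast of 2.0 kcal/mol for the gap by which the 4-pyridyl member would lie below the other, both barriers taken in electronic energy above the reactant at its lowest located minimum at ωB97M-V/def2-TZVP//B3LYP-D3(BJ)/def2-SVP in the gas phase, came out 4.5 kcal/mol too large. In the calculation, the barrier in electronic energy above the reactant at its lowest located minimum at ωB97M-V/def2-TZVP//B3LYP-D3(BJ)/def2-SVP in the gas phase of the 4-pyridyl member lies 2.5 kcal/mol above that of the cyclopentyl member.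

Now the two transition states. By bond order is meant the Wiberg bond order in the IAO basis, by charge the IAO charge, at B3LYP-D3(BJ)/def2-SVP. The transition state is central in both members. The two members are about the same in the mean share of their change in bond order that the two forming and breaking bonds have made, the charge on C5, the charge on C8 and the synchronicity, all at the transition state.

The atom holding the varied group is still the one to look at. Its charge comes to 0.01 e on C6 at the transition state of the cyclopentyl member, against -0.01 e on C6 at the transition state of the 4-pyridyl member.

The step ends at `C[C:8]1=[CH:4][CH:7]=[CH:3][C@@:6]1([CH:5]=O)C1CCCC1` and `C[C:8]1=[CH:4][CH:7]=[CH:3][C@@:6]1([CH:5]=O)c1ccncc1`, where C6 holds both the formyl group and the varied group, and C8 keeps its methyl group. For these two ends, the reaction energy in electronic energy between the separate, relaxed molecules of the two sides at ωB97M-V/def2-TZVP//B3LYP-D3(BJ)/def2-SVP in the gas phase for the 4-pyridyl member, 3.6 kcal/mol, is higher than that for the cyclopentyl member, -1.0 kcal/mol.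

For the geometries themselves, the barrier in electronic energy above the reactant at its lowest located minimum at B3LYP-D3(BJ)/def2-SVP in the gas phase for the cyclopentyl member, 13.8 kcal/mol, is lower than that for the 4-pyridyl member, 16.8 kcal/mol.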